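On the left of `C[N+:2](=[CH2:5])[N-:7]C(=O)C(F)(F)F.C[C:8]#[C:1]CC#N>>C[N:2]1[CH2:5][C:8](C)=[C:1](CC#N)[N:7]1C(=O)C(F)(F)F`, N7 bears a trifluoroacetyl group, N2 a methyl group, C8 a methyl group and C1 a cyanomethyl group, and C5 is a methylene end with two hydrogens. As drawn, from left to right, this step is a 1,3-dipolar cycloaddition of an azomethine imine to an alkyne. The molecule `[CH2:5]=[N+:2](C)[N-:7]C(=O)C(F)(F)F` holds three of its atoms in a row for this step: C5 is double-bonded to N2, which carries a formal positive charge, and N2 is singly bonded to N7, which carries a formal negative charge. The other molecule, `C[C:8]#[C:1]CC#N`, has a triple bond between C8 and C1, and the methylene of the cyanomethyl group lies between C1 and the cyano group. Two bonds form, C5-C8 and N7-C1. In the same step C5-N2 drops to a single bond and C8-C1 drops to a double bond. The product `C[C:8]1=[C:1](CC#N)[N:7](C(=O)C(F)(F)F)[N:2](C)[CH2:5]1` is a neutral molecule with a new five-membered ring, made up of N2, C5, C8, C1 and N7 in turn. N2 and N7 are uncharged there, and N7 now holds three bonds, to N2, to C1 and to the carbonyl carbon of the trifluoroacetyl group. On geometries from B3LYP-D3(BJ)/def2-SVP throughout: electronic energies in the gas phase, with barriers from the separated molecules. At B3LYP-D3(BJ)/def2-SVP this step's barrier is 8.9 kcal/mol, at ωB97M-V/def2-TZVP 14.8 kcal/mol: a move by +5.9 kcal/mol. In its class 392 steps are computed alike, median move +5.2 kcal/mol; the middle eight tenths reach from +4.0 kcal/mol to +6.7 kcal/mol: this step lies inside that span. For a next step computed alike, put the ωB97M-V/def2-TZVP barrier at the B3LYP-D3(BJ)/def2-SVP barrier plus the class's median, allowance 1.5 kcal/mol: among the steps counted the allowance covered eight of ten or more. By themselves this step's two barriers differ by 5.9 kcal/mol; adding the median gives 14.1 kcal/mol and leaves 0.7 kcal/mol: within the allowance. This step belongs to the 392 steps counted.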